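`C=C[N:5](O)[CH2:3][CH2:8]C`

The reacting carbon C3 sits directly on nitrogen N5, which also carries a hydroxyl group and a vinyl group, and the step as drawn is `C=C[N:5](O)[CH2:3][CH2:8]C>>[H]/[C-:3]=[N+:5](\O)C=C.C[CH3:8]`. What changes in this step is this: a carbon-hydrogen bond forms, a carbon-carbon bond breaks, a carbon-hydrogen bond breaks and a carbon-nitrogen single bond becomes a double bond; the class of this step holds steps that start from one molecule, taken from two public data sets and computed anew, that share one pattern of such changes with it. The class takes in which changing bonds share an atom and leaves out all else in a structure; in size the members go up to 10 non-hydrogen atoms. The reactant, `C=C[N:5](O)[CH2:3][CH2:8]C`, is an open-chain hydroxylamine whose third group on nitrogen is a propyl chain. C3 is the methylene carbon of that chain bonded to N5, and it starts with two hydrogens, one of them H3. Its neighbour C8 is a second methylene carbon, and C8 bears the terminal methyl group. Two bonds break at C3: C3-H3 and C3-C8. H3 moves across to C8, where the new bond C8-H3 forms. At the saddle point, three of the four named atoms form a ring, and the other labelled atom lies outside it. One molecule gives two. C8 ends up in ethane, `CC`, as a methyl carbon carrying the former H3. In the other product, `[H]/[C-:3]=[N+:5](\O)C=C`, C3-N5 rises to a double bond, C3 bears one hydrogen and a formal negative charge, and N5 bears a formal positive charge. The geometries come from B3LYP-D3(BJ)/def2-SVP; the barriers, electronic energies in the gas phase, count from the minimum at the reactant end of the path. At M06-2X/def2-TZVP this step's barrier is 80.2 kcal/mol, at ωB97M-V/def2-TZVP 80.1 kcal/mol: a move by -0.1 kcal/mol. In its class, 94 steps computed alike, the same change comes to -0.3 kcal/mol in the median and to between -1.1 kcal/mol and +1.1 kcal/mol in eight of ten: this step lies inside that span. In the median the class hardly moves, by -0.3 kcal/mol: what matters is the allowance; for a next step computed alike expect the barrier at ωB97M-V/def2-TZVP within 1.4 kcal/mol of its barrier at M06-2X/def2-TZVP plus the class's median: the sum lay that near in eight of ten or more of the steps counted. On this step itself the barrier at M06-2X/def2-TZVP lies 0.1 kcal/mol from the one at ωB97M-V/def2-TZVP; the median added brings it to 79.9 kcal/mol, 0.2 kcal/mol away: within the allowance; on this step the median added makes the miss larger, not smaller. This step belongs to the 94 steps counted.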